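In `O=[N+]([O-])c1ccc([C@H:6]2[CH2:9][CH:5]=[N:4]2)cc1>>O=[N+]([O-])c1ccc(/[CH:6]=[N:4]/[CH:5]=[CH2:9])cc1`, the left side holds a four-membered ring with one nitrogen atom in it. C6 of that ring bears a hydrogen and a benzene ring, and the benzene ring carries a nitro group in the para position. Next to C6 stand N4 and the methylene carbon C9. C5, bonded to C9, bears one hydrogen and is double-bonded to N4.

What has to change between the two sides? C9-C6 breaks. C9-C5 rises to a double bond, N4-C6 rises to a double bond, and C5-N4 drops to a single bond. The right side is an open chain: C6 still bears the benzene ring, N4 links C6 to C5, and C9 is now a terminal methylene group on C5.

The step drawn here, read from left to right, is a four-electron ring opening of a 1-azetine.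

How high is the pass between these two structures? Energies are given in electronic energy at ωB97M-V/def2-TZVP//B3LYP-D3(BJ)/def2-SVP in the gas phase, unless something else is named, and a barrier is counted from the reactant at its lowest located minimum. For this ring opening the calculation arrives at a barrier of 30.9 kcal/mol in electronic energy above the reactant at its lowest located minimum at ωB97M-V/def2-TZVP//B3LYP-D3(BJ)/def2-SVP in the gas phase.

From which point can that climb be counted? The left side is one molecule, so there is no pair of partners to separate. The end of the path offers a starting point of its own, and from there the ring shows a barrier of 30.9 kcal/mol in electronic energy above the minimum at the reactant end of the path at ωB97M-V/def2-TZVP//B3LYP-D3(BJ)/def2-SVP in the gas phase.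

What does the same saddle point give at other levels, with the geometries kept? The barrier in electronic energy above the reactant at its lowest located minimum in the gas phase, always with the saddle point and the minima on both sides as optimised at B3LYP-D3(BJ)/def2-SVP, comes to 26.7 kcal/mol at B3LYP-D3(BJ)/def2-SVP, 27.0 kcal/mol at B3LYP/6-31G(d), 25.3 kcal/mol at B3LYP-D3(BJ)/def2-TZVP, 30.1 kcal/mol at M06-2X/def2-TZVP and 30.9 kcal/mol at ωB97M-V/def2-TZVP.

How does each of these stand against the level that supplied the geometries? Taking them one at a time, set against B3LYP-D3(BJ)/def2-SVP, B3LYP/6-31G(d)//B3LYP-D3(BJ)/def2-SVP moves the barrier, counted from the reactant at its lowest located minimum, by 0.3 kcal/mol, which counts as about the same, both in electronic energy in the gas phase. Next in line, set against B3LYP-D3(BJ)/def2-SVP, B3LYP-D3(BJ)/def2-TZVP//B3LYP-D3(BJ)/def2-SVP lowers the barrier, counted from the reactant at its lowest located minimum, by 1.4 kcal/mol, both in electronic energy in the gas phase. The third comparison runs the same way: set against B3LYP-D3(BJ)/def2-SVP, M06-2X/def2-TZVP//B3LYP-D3(BJ)/def2-SVP raises the barrier, counted from the reactant at its lowest located minimum, by 3.4 kcal/mol, both in electronic energy in the gas phase.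

Does a surrounding continuum move the count? Two solvents enter here, each through two models. Taking the models in turn, going from the gas phase to a conductor-like polarizable continuum model of acetonitrile at B3LYP-D3(BJ)/def2-SVP, in electronic energy, moves the barrier, counted from the reactant at its lowest located minimum, by 0.5 kcal/mol, which counts as about the same. Beside it, going from the gas phase to the SMD (solvation model based on density) continuum model of acetonitrile at B3LYP-D3(BJ)/def2-SVP, in electronic energy, raises the barrier, counted from the reactant at its lowest located minimum, by 1.4 kcal/mol. The other solvent comes next, and going from the gas phase to a conductor-like polarizable continuum model of toluene at B3LYP-D3(BJ)/def2-SVP, in electronic energy, moves the barrier, counted from the reactant at its lowest located minimum, by 0.3 kcal/mol, which counts as about the same. Finally, going from the gas phase to the SMD (solvation model based on density) continuum model of toluene at B3LYP-D3(BJ)/def2-SVP, in electronic energy, raises the barrier, counted from the reactant at its lowest located minimum, by 1.1 kcal/mol.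

Where does the step lead, once the open chain has formed? The step has a reaction energy of -12.4 kcal/mol in electronic energy between the minima at the two ends of the path at B3LYP-D3(BJ)/def2-SVP in the gas phase. Its path shows a reaction energy of -6.6 kcal/mol in electronic energy between the minima at the two ends of the path at ωB97M-V/def2-TZVP//B3LYP-D3(BJ)/def2-SVP in the gas phase.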